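`C[C:3]1=[N:7][O:1][C:4](O)([OH:2])C1`

A: Two bonds carry this step: C3-O2 forms and C4-O2 breaks. The hydroxyl group on O2 leaves C4 and ends up on C3.

B: Show me the two ends of it.

A: The reactant is `C[C:3]1=[N:7][O:1][C:4](O)([OH:2])C1`, a ring of five atoms in which C4 bears two hydroxyl groups and is bonded to the ring oxygen O1. C3 carries the methyl group and is drawn with a double bond to N7. The product is `C[C@@:3]1([OH:2])C[C-:4](O)[O+:1]=[N:7]1`.

B: In that drawing C3 has become a stereocentre with methyl and hydroxyl on it, C4 keeps one hydroxyl group and a formal negative charge, and O1 is drawn positive with a double bond to N7. The five-membered ring itself stays closed?

A: Yes, no ring bond is drawn as broken. C3-N7 drops to a single bond in the drawing. At the saddle point the reacting atoms form a ring of four atoms.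

B: A neutral reactant, then, and a product drawn with separated formal charges. How high is the saddle point above the reactant, and where does the product lie? And from where do you count?

A: For the convention, barriers are counted from the minimum at the reactant end of the path; unless something else is named they are given in electronic energy, in the gas phase, at B3LYP-D3(BJ)/def2-SVP. The geometries of the saddle point and of the minima on both sides were optimised at that level, and every other level is a single point on them. For the climb the calculation gives a barrier of 62.8 kcal/mol in electronic energy above the minimum at the reactant end of the path at B3LYP-D3(BJ)/def2-SVP in the gas phase.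

B: And the other end of the path?

A: For the product side the calculation gives a reaction energy of 47.6 kcal/mol in electronic energy between the minima at the two ends of the path at B3LYP-D3(BJ)/def2-SVP in the gas phase.

B: How does the number move when the level changes? Take the closest relative by name.

A: There the calculation gives a barrier of 63.4 kcal/mol in electronic energy above the minimum at the reactant end of the path at B3LYP/def2-SVP//B3LYP-D3(BJ)/def2-SVP in the gas phase. Set against the geometry's own level, going from B3LYP-D3(BJ)/def2-SVP to B3LYP/def2-SVP//B3LYP-D3(BJ)/def2-SVP, in electronic energy in the gas phase, moves the barrier, counted from the minimum at the reactant end of the path, by 0.6 kcal/mol, which counts as about the same.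

B: Its reaction energy?

A: The calculation gives a reaction energy of 48.0 kcal/mol in electronic energy between the minima at the two ends of the path at B3LYP/def2-SVP//B3LYP-D3(BJ)/def2-SVP in the gas phase.

B: Now the remaining level, with the other name and the other basis set.

A: For the climb the calculation gives a barrier of 68.1 kcal/mol in electronic energy above the minimum at the reactant end of the path at M06-2X/def2-TZVP//B3LYP-D3(BJ)/def2-SVP in the gas phase. Against the geometry's own level, going from B3LYP-D3(BJ)/def2-SVP to M06-2X/def2-TZVP//B3LYP-D3(BJ)/def2-SVP, in electronic energy in the gas phase, raises the barrier, counted from the minimum at the reactant end of the path, by 5.3 kcal/mol.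

B: And what does it make of the product end?

A: The calculation gives a reaction energy of 48.2 kcal/mol in electronic energy between the minima at the two ends of the path at M06-2X/def2-TZVP//B3LYP-D3(BJ)/def2-SVP in the gas phase.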